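The molecule is `Cc1c[cH:4][c:5]([NH:7][C:1]([c:3]2ccc(CN3CCN(C)CC3)c[cH:2]2)=[O:8])cc1Nc1nc(-c2cccnc2)c[nH]1`. Start at the piperazine ring at the far end: one of its nitrogens carries a methyl group, and the other leads through a methylene link to a benzene ring. That ring holds C3, which is bonded to the carbonyl carbon C1, and C1 carries O8. C1 is also bonded to N7, which carries H7 and, through C5, another benzene ring; this ring bears a methyl group and an amino link to an imidazole with a pyridine ring on it. The walk ends at C1-N7, the moving part. No bond forms or breaks: this is a rotation about the carbon-nitrogen bond of an N-aryl amide. A forecast preceded the calculation, drawn from the structure alone. OrbMol v2, a neural network potential, gave the structures and energies.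

The forecaster read C1-N7 as the partial double bond of a secondary amide and reasoned that turning it breaks the overlap between the nitrogen lone pair and the carbonyl. The start looked like the usual trans anilide, with C5 on the side of O8, the aryl rings far apart and H7 pointing away from the oxygen. At the end H7 would sit beside O8 and the rings would have to twist and stack face to face, which the forecaster judged to cost steric strain, some conjugation, the contact between the hydrogen on C4 and O8, and good dipole alignment, with dispersion between the rings paying part of it back; the end was placed above the start. The barrier was judged lower than in a simple alkyl amide, since the lone pair already leaks into the ring at C5 and the carbonyl is conjugated with the ring at C3, and both effects also help the twisted saddle. The remote piperazine and imidazole groups were set aside as hardly relevant. At the saddle the forecaster pictured C1-N7 losing its double-bond character and stretching, with nitrogen slightly pyramidal.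

Gas-phase electronic energy is meant, and barriers count from the start. The calculation finds a barrier of 13.2 kcal/mol. Only one starting conformer was followed. For the barrier the guess was 16.0 kcal/mol, 2.8 kcal/mol too high. The second minimum sits 2.4 kcal/mol above the first, which leaves a return barrier of 10.8 kcal/mol. The guess for end minus start, 3.0 kcal/mol, lay 0.6 kcal/mol too high. The side of O8 is held by C5 at the outset and by H7 at the finish. At the outset the torsion O8-C1-N7-H7 is about 170°, at the top 70°, at the finish about 5°. The dihedral angle O8-C1-N7-C5 moves from about 0° through -59° at the top to about -155°. At the top C5 and H7 straddle the carbonyl plane and lean toward O8. At the outset C1-N7 is 1.37 Å, at the top 1.45 Å, at the finish 1.38 Å. The forecast of 1.43 Å for the axis at the saddle point was 0.02 Å too short. At the top C1-O8 comes to 1.20 Å; it is 1.21 Å at the outset and 1.22 Å at the finish. The angle sum at N7 moves from 360° through about 340° at the top to 358°. A second saddle point, with the pyramid at nitrogen inverted, was not sought. A turn about C5-N7 comes with the motion: the tilt about C5-N7, counted from flat, goes from about 5° at the outset to about 35° at the top and to about 35° at the finish. The group joined through C1-C3 turns as well: the tilt about C1-C3, counted from flat, moves from about 30° through about 5° at the top to about 35°. The potential's model is ωB97M-V/def2-TZVPD.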